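Note to self: read the groups off the drawing before anything else. In `C[C@@H:9]1[O:3][CH:1]=[C:6]1c1cccnc1>>C/[CH:9]=[C:6](\c1cccnc1)[CH:1]=[O:3]`, C9 carries a methyl group and a hydrogen, C6 carries a pyridine ring bonded through the carbon beta to the ring nitrogen, and C1 carries a hydrogen. As drawn, from left to right, this step is a four-electron ring opening of a 2H-oxete. The reactant is a four-membered ring of O3, C1, C6 and C9, with a double bond between C1 and C6 and with O3 linking C1 to C9. C9 is its one stereocentre. O3-C9 breaks, and that opens the ring. O3-C1 rises to a double bond. C1-C6 drops to a single bond. C6-C9 rises to a double bond. The product is an unsaturated aldehyde: C1 is the formyl carbon, keeps its hydrogen, and is bonded to C6, which also holds the pyridine ring. C9 is an alkene carbon there, with its methyl group drawn trans to C1 across the C6-C9 double bond. A barrier is counted from the reactant at its lowest located minimum; a solvent model enters by single points alone, on the geometries optimised in the gas phase; the barriers told here are electronic energies, all at B3LYP-D3(BJ)/def2-SVP. This step's barrier stands at 23.5 kcal/mol in the gas phase and at 22.7 kcal/mol in a conductor-like polarizable continuum model of toluene: the change of medium shifts the barrier by -0.8 kcal/mol. Looking at all 318 counted steps of this class, the shift of the barrier has -0.9 kcal/mol as its median and -1.3 kcal/mol to -0.4 kcal/mol as the span of eight in ten; this step belongs to those counted and lies within that span. When a further step of the class is taken up, the barrier in the conductor-like model of toluene is estimated as the one in the gas phase less 0.9 kcal/mol; the margin that goes with the estimate is 0.5 kcal/mol (so far does the span reach from its median); the margin is on the shift alone, not on how true the continuum model is; at 0.5 kcal/mol the margin is over half of the median's 0.9 kcal/mol: the rule says which way the barrier shifts rather than how far. On the present step 23.5 kcal/mol less 0.9 kcal/mol comes out at 22.6 kcal/mol, beside 22.7 kcal/mol computed in the conductor-like model of toluene, a distance of 0.1 kcal/mol, inside the margin; the barrier in the gas phase, left as it is, lies 0.8 kcal/mol from the value computed in the conductor-like model of toluene.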